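Which bonds have to be made and broken in `COC(=O)[C:5]1=[C:3](OC)[CH2:2][S:8](=O)(=O)[CH2:7]1>>COC(=O)[C:5]([C:3](OC)=[CH2:2])=[CH2:7].O=[S:8]=O`? Two bonds to sulfur have to break, C2-S8 and C7-S8. C2-C3 rises to a double bond, C5-C7 rises to a double bond, and C3-C5 drops to a single bond. The five-membered ring of the reactant is gone in the product, and the sulfur leaves with its two oxygens. As drawn, from left to right, this step is a cheletropic loss of sulfur dioxide from a 3-sulfolene to a diene.

Now a question for you. This step has one saddle point, so how high is its barrier? And when somebody quotes you a barrier, which energy, which level and which medium stand behind the number? Let us fix a home base. Unless something else is named, an energy here is an electronic energy at ωB97M-V/def2-TZVP on geometries from B3LYP-D3(BJ)/def2-SVP in the gas phase, and a barrier is counted from the reactant at its lowest located minimum. From that base, the calculation finds a barrier of 33.6 kcal/mol in electronic energy above the reactant at its lowest located minimum at ωB97M-V/def2-TZVP//B3LYP-D3(BJ)/def2-SVP in the gas phase.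

What happens when you leave the electronic energy alone no longer? Bring in zero-point energy and you get a barrier of 31.8 kcal/mol in electronic energy with zero-point energy above the reactant at its lowest located minimum at ωB97M-V/def2-TZVP//B3LYP-D3(BJ)/def2-SVP in the gas phase. Go on to enthalpy and you reach a barrier of 32.0 kcal/mol in enthalpy above the reactant at its lowest located minimum at ωB97M-V/def2-TZVP//B3LYP-D3(BJ)/def2-SVP in the gas phase. Free energy is the next stop, with a barrier of 31.5 kcal/mol in free energy (harmonic, 1 atm) above the reactant at its lowest located minimum at ωB97M-V/def2-TZVP//B3LYP-D3(BJ)/def2-SVP in the gas phase. Treat the low modes differently and you have a barrier of 31.6 kcal/mol in free energy (low modes after Grimme, 1 atm) above the reactant at its lowest located minimum at ωB97M-V/def2-TZVP//B3LYP-D3(BJ)/def2-SVP in the gas phase. The standard state says at what concentration each dissolved species is taken when its free energy is counted. Switch the standard state, and the harmonic count stands at a barrier of 31.5 kcal/mol in free energy (harmonic, 1 M) above the reactant at its lowest located minimum at ωB97M-V/def2-TZVP//B3LYP-D3(BJ)/def2-SVP in the gas phase. With the treated low modes, you have a barrier of 31.6 kcal/mol in free energy (low modes after Grimme, 1 M) above the reactant at its lowest located minimum at ωB97M-V/def2-TZVP//B3LYP-D3(BJ)/def2-SVP in the gas phase.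

Now keep the geometries and change the level. With the saddle point and the minima on both sides kept as optimised at B3LYP-D3(BJ)/def2-SVP, the barrier in electronic energy above the reactant at its lowest located minimum in the gas phase comes to 20.0 kcal/mol at B3LYP-D3(BJ)/def2-SVP, 27.6 kcal/mol at M06-2X/6-311+G(d,p), 32.7 kcal/mol at PBE0-D3(BJ)/def2-TZVP, 34.0 kcal/mol at ωB97X-D/def2-TZVP and 33.6 kcal/mol at ωB97M-V/def2-TZVP. How far does each one move from the level of the geometries? Take them in turn. First, in electronic energy in the gas phase, the change from B3LYP-D3(BJ)/def2-SVP to M06-2X/6-311+G(d,p)//B3LYP-D3(BJ)/def2-SVP raises the barrier, counted from the reactant at its lowest located minimum, by 7.6 kcal/mol. Second, in electronic energy in the gas phase, the change from B3LYP-D3(BJ)/def2-SVP to PBE0-D3(BJ)/def2-TZVP//B3LYP-D3(BJ)/def2-SVP raises the barrier, counted from the reactant at its lowest located minimum, by 12.7 kcal/mol. Third, in electronic energy in the gas phase, the change from B3LYP-D3(BJ)/def2-SVP to ωB97X-D/def2-TZVP//B3LYP-D3(BJ)/def2-SVP raises the barrier, counted from the reactant at its lowest located minimum, by 14.1 kcal/mol.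

Now the medium. Going from the gas phase to a conductor-like polarizable continuum model of acetonitrile at B3LYP-D3(BJ)/def2-SVP, in electronic energy, raises the barrier, counted from the reactant at its lowest located minimum, by 1.4 kcal/mol. Next, going from the gas phase to the SMD (solvation model based on density) continuum model of acetonitrile at B3LYP-D3(BJ)/def2-SVP, in electronic energy, raises the barrier, counted from the reactant at its lowest located minimum, by 1.5 kcal/mol. Then, going from the gas phase to a conductor-like polarizable continuum model of toluene at B3LYP-D3(BJ)/def2-SVP, in electronic energy, moves the barrier, counted from the reactant at its lowest located minimum, by 0.9 kcal/mol, which counts as about the same. And finally, going from the gas phase to the SMD (solvation model based on density) continuum model of toluene at B3LYP-D3(BJ)/def2-SVP, in electronic energy, moves the barrier, counted from the reactant at its lowest located minimum, by 0.9 kcal/mol, which counts as about the same.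

And where does the step lead? The step shows a reaction energy of 11.5 kcal/mol in electronic energy between the minima at the two ends of the path at ωB97M-V/def2-TZVP//B3LYP-D3(BJ)/def2-SVP in the gas phase. The path has a reaction energy of -1.2 kcal/mol in electronic energy between the minima at the two ends of the path at B3LYP-D3(BJ)/def2-SVP in the gas phase.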